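The groups at and beside the reacting atoms can be read from the labelled reaction `FC(F)(F)[C:9]1=[C:8](Oc2ccccc2)[C@@H:5]2CC[C@H:4]1[C:2]2=[O:7]>>[O+:7]#[C-:2].FC(F)(F)[C:9]1=[CH:4]CC[CH:5]=[C:8]1Oc1ccccc1`. As drawn, from left to right, this step is a cheletropic loss of carbon monoxide from a cyclic ketone to a diene. The reactant is a bridged bicyclic ketone whose carbonyl carbon C2, double-bonded to O7, spans C4 and C5 as a one-atom bridge. C4 and C5 are the bridgehead carbons, and each bears one hydrogen. A two-carbon bridge of methylene groups links them on one side, and the double bond between C8 and C9 links them on the other. C9, bonded to C4, carries the trifluoromethyl group. C8, bonded to C5, carries a phenoxy group, whose oxygen joins C8 to a phenyl ring. The two bonds that break, C5-C2 and C4-C2, are therefore different as drawn: one has the phenoxy-bearing carbon beside C5, and the other has the trifluoromethyl-bearing carbon beside C4. With both bonds lost, C2 and O7 leave as carbon monoxide, drawn with a triple bond between C2 and O7, a formal positive charge on O7 and a formal negative charge on C2. In the remaining skeleton, C5-C8 rises to a double bond. C9-C4 rises to a double bond as well, and C8-C9 drops to a single bond. The organic product is a six-membered ring of carbon atoms with its two double bonds joined through C8-C9. No structure was relaxed in a solvent model: each such model acts on the gas-phase geometries as they are; as its zero a barrier has the reactant at its lowest located minimum; all barriers rest on electronic energies from B3LYP-D3(BJ)/def2-SVP. This step's barrier stands at 34.0 kcal/mol in the gas phase and at 34.7 kcal/mol in a conductor-like polarizable continuum model of acetonitrile, and the shift is +0.7 kcal/mol. Looking at all 453 counted steps of this class, this change of medium moves the barrier by +1.9 kcal/mol in the median; +1.0 kcal/mol to +2.4 kcal/mol covers eight of ten steps; this step, itself counted, lies below that span. When a further step of the class is taken up, the class's rule gives that step's barrier in the conductor-like model of acetonitrile as the one in the gas phase plus 1.9 kcal/mol; the margin that goes with the estimate is 0.9 kcal/mol (so far does the span reach from its median); the margin is on the shift alone, not on how true the continuum model is. Carried out on this step, the rule gives 34.0 kcal/mol plus 1.9 kcal/mol, that is 35.9 kcal/mol; computed in the conductor-like model of acetonitrile, the barrier is 34.7 kcal/mol, so that 1.2 kcal/mol lies between the two, outside the margin; the barrier in the gas phase, left as it is, lies 0.7 kcal/mol from the value computed in the conductor-like model of acetonitrile: nearer than the rule's estimate.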